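`c1ccc(S/[CH:9]=[CH:1]/[CH:5]=[CH2:7])cc1.FC(F)[CH:2]=[O:8]`

Look first at what sits on the reacting atoms. C9 carries a sulfur atom with its phenyl ring, at one end of the chain C9, C1, C5, C7, and C7 at the other end is a bare methylene. The carbonyl carbon C2 carries a difluoromethyl group and is double-bonded to O8. Here is the step as drawn: `c1ccc(S/[CH:9]=[CH:1]/[CH:5]=[CH2:7])cc1.FC(F)[CH:2]=[O:8]>>FC(F)[C@H:2]1[CH2:7][CH:5]=[CH:1][C@H:9](Sc2ccccc2)[O:8]1`.

As drawn, from left to right, this step is a hetero-Diels-Alder reaction of a diene with a heterodienophile.

Which bonds must change? You can read that off the drawing. C7-C2 forms and C9-O8 forms, and a ring of six atoms closes. C2-O8 drops to a single bond. C7-C5 and C1-C9 each drop to a single bond, and C5-C1 rises to a double bond.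

What could you predict from this alone? The forecaster expected the two partners to be a good electronic match. It reasoned that the phenylthio group would raise the diene's occupied frontier orbital. It reasoned that the difluoromethyl group would make C2 a better electrophile. The forecaster concluded that this polarity should ease the barrier. For the overall energy, the forecaster reasoned that the strong carbonyl pi bond would hold back the release of energy. It argued that the strong new carbon-oxygen sigma bond would pay much of that back. It expected a clearly downhill reaction.

So how high is the climb? You need a convention first: what follows is electronic energy at ωB97M-V/def2-TZVP on geometries from B3LYP-D3(BJ)/def2-SVP in the gas phase, with each barrier counted from the separated molecules, wherever nothing else is named. The transition state computed for this step is the exo one; the endo one lies lower in energy. The calculation places the saddle point at a barrier that comes to 14.6 kcal/mol in electronic energy above the separated molecules at ωB97M-V/def2-TZVP//B3LYP-D3(BJ)/def2-SVP in the gas phase. On that height, the blind forecast of 18.0 kcal/mol for the barrier in electronic energy above the separated molecules at ωB97M-V/def2-TZVP//B3LYP-D3(BJ)/def2-SVP in the gas phase turned out 3.4 kcal/mol too high.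

Now keep the same saddle point and change the kind of energy. Include zero-point energy and you have a barrier that comes to 16.8 kcal/mol in electronic energy with zero-point energy above the separated molecules at ωB97M-V/def2-TZVP//B3LYP-D3(BJ)/def2-SVP in the gas phase. Enthalpy comes next, with a barrier that comes to 15.7 kcal/mol in enthalpy above the separated molecules at ωB97M-V/def2-TZVP//B3LYP-D3(BJ)/def2-SVP in the gas phase.

The free energy of activation is the difference in Gibbs free energy between the transition state and the separated reactants, the quantity that enters the rate constant. Here you find a barrier that comes to 31.2 kcal/mol in free energy (harmonic, 1 atm) above the separated molecules at ωB97M-V/def2-TZVP//B3LYP-D3(BJ)/def2-SVP in the gas phase. Treat the low modes separately and change the standard state, and the value is a barrier that comes to 29.7 kcal/mol in free energy (low modes after Grimme, 1 M) above the separated molecules at ωB97M-V/def2-TZVP//B3LYP-D3(BJ)/def2-SVP in the gas phase.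

What if you keep the geometries and change the method? The barrier in electronic energy above the separated molecules in the gas phase, always with the saddle point and the minima on both sides as optimised at B3LYP-D3(BJ)/def2-SVP, comes to 7.0 kcal/mol at B3LYP-D3(BJ)/def2-SVP, 12.3 kcal/mol at M06-2X/6-311+G(d,p), 9.6 kcal/mol at M06-2X/6-31G(d), 5.3 kcal/mol at PBE0-D3(BJ)/def2-SVP and 14.6 kcal/mol at ωB97M-V/def2-TZVP. Take one shift on its own: going from B3LYP-D3(BJ)/def2-SVP to PBE0-D3(BJ)/def2-SVP//B3LYP-D3(BJ)/def2-SVP, in electronic energy in the gas phase, lowers the barrier, counted from the separated molecules, by 1.7 kcal/mol.

And a continuum solvent? Going from the gas phase to the SMD (solvation model based on density) continuum model of acetonitrile at B3LYP-D3(BJ)/def2-SVP, in electronic energy, raises the barrier, counted from the separated molecules, by 1.1 kcal/mol. Then, going from the gas phase to the SMD (solvation model based on density) continuum model of toluene at B3LYP-D3(BJ)/def2-SVP, in electronic energy, moves the barrier, counted from the separated molecules, by 0.7 kcal/mol: the two values count as about the same.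

Where does the step lead? The path has a reaction energy that comes to -31.6 kcal/mol in electronic energy between the minima at the two ends of the path at ωB97M-V/def2-TZVP//B3LYP-D3(BJ)/def2-SVP in the gas phase. The separated species show a reaction energy that comes to -33.9 kcal/mol in electronic energy between the separate, relaxed molecules of the two sides at ωB97M-V/def2-TZVP//B3LYP-D3(BJ)/def2-SVP in the gas phase. The blind forecast of -21.0 kcal/mol for the reaction energy in electronic energy between the separate, relaxed molecules of the two sides at ωB97M-V/def2-TZVP//B3LYP-D3(BJ)/def2-SVP in the gas phase turned out 12.9 kcal/mol too high.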